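How far does the barrier of this step differ from one level of theory to another?

Let us begin with the drawing, `C/[N:2]=[C:9](C)/[C:6](N)=[C:3](\C)O>>C[N:2]1[C@@:3](C)(O)[C:6](N)=[C:9]1C`. On the left, N2 carries a methyl group and a double bond to C9. C9 carries a second methyl group and is joined to C6, which bears the amino group. C6 is double-bonded to C3, and C3 carries the third methyl group and the hydroxyl group. So the chain runs N2, C9, C6, C3, with a double bond at each end. On the right, N2 is bonded to C3 and the chain has closed into a ring, while each of these groups stays on its own atom.

Four bonds change in this step. C3-N2 forms. C6-C3 drops to a single bond, C9-N2 drops to a single bond, and C6-C9 rises to a double bond. At the saddle point, the reacting atoms form a ring of four atoms.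

The saddle point and the minima on both sides were optimised at B3LYP-D3(BJ)/def2-SVP in gas phase, and every other level is a single point on those geometries. That leaves three questions. How high is the barrier at the geometry's own level? How far apart do the two ends of the path lie? What does each of the other levels give?

Barriers are counted from the minimum at the reactant end of the path; unless something else is named they are given in electronic energy, in the gas phase, at B3LYP-D3(BJ)/def2-SVP. The climb comes out as a 36.8 kcal/mol barrier in electronic energy above the minimum at the reactant end of the path at B3LYP-D3(BJ)/def2-SVP in the gas phase. Between the two ends, the calculation has a reaction energy in electronic energy between the minima at the two ends of the path at B3LYP-D3(BJ)/def2-SVP in the gas phase that comes to 19.2 kcal/mol.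

Next comes the same basis set with the dispersion term left off. For this step, B3LYP/def2-SVP yields a 36.9 kcal/mol barrier in electronic energy above the minimum at the reactant end of the path at B3LYP/def2-SVP//B3LYP-D3(BJ)/def2-SVP in the gas phase. Beside it stands a reaction energy in electronic energy between the minima at the two ends of the path at B3LYP/def2-SVP//B3LYP-D3(BJ)/def2-SVP in the gas phase that comes to 19.1 kcal/mol. At B3LYP-D3(BJ)/def2-SVP, in electronic energy, the D3(BJ) dispersion term moves the barrier, counted from the minimum at the reactant end of the path, by 0.1 kcal/mol, which counts as about the same.

The two remaining levels change both the functional and the basis set. What does M06-2X bring, then? The calculation reaches a 36.6 kcal/mol barrier in electronic energy above the minimum at the reactant end of the path at M06-2X/def2-TZVP//B3LYP-D3(BJ)/def2-SVP in the gas phase. For the two ends of the path there is a reaction energy in electronic energy between the minima at the two ends of the path at M06-2X/def2-TZVP//B3LYP-D3(BJ)/def2-SVP in the gas phase that comes to 14.3 kcal/mol. Going from B3LYP-D3(BJ)/def2-SVP to M06-2X/def2-TZVP//B3LYP-D3(BJ)/def2-SVP, in electronic energy in the gas phase, moves the barrier, counted from the minimum at the reactant end of the path, by 0.2 kcal/mol, which counts as about the same.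

That leaves the last level on our list, with its own pair of numbers. The step now has a 35.3 kcal/mol barrier in electronic energy above the minimum at the reactant end of the path at ωB97M-V/def2-TZVP//B3LYP-D3(BJ)/def2-SVP in the gas phase. Its two ends are separated by a reaction energy in electronic energy between the minima at the two ends of the path at ωB97M-V/def2-TZVP//B3LYP-D3(BJ)/def2-SVP in the gas phase that comes to 13.8 kcal/mol. Going from B3LYP-D3(BJ)/def2-SVP to ωB97M-V/def2-TZVP//B3LYP-D3(BJ)/def2-SVP, in electronic energy in the gas phase, lowers the barrier, counted from the minimum at the reactant end of the path, by 1.5 kcal/mol.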